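An ethyl group has to walk: that, I gather, is what the forecaster thought on seeing `[H]/[N:9]=[CH:8]/C(O)[CH:2]([OH:6])[CH2:5]C` next to `C[CH2:5][CH:8](C(O)[CH:2]=[O:6])[NH2:9]`. I read the same drawings. C5 is the methylene end of the ethyl group. It sits on C2, the carbon that carries O6 and its hydrogen H6. In the product C5 sits on C8, the former imine carbon. So C2-C5 breaks and C8-C5 forms. H6 leaves oxygen for nitrogen, so O6-H6 breaks and N9-H6 forms. C2-O6 rises to a double bond. C8-N9 drops to a single bond. The reacting atoms form a ring of six at the saddle point.

Now the forecaster's argument, kept brief. The forecaster reasoned that moving the proton should cost next to nothing. It expected the saturated carbon to be the hard part, since that carbon would have to be partly bonded to two carbons at once. The forecaster thought the two transfers would help each other, but it still expected an alkyl shift of this kind to carry a considerable cost. The forecaster assumed an almost even energy balance between the two ends and a synchronous swap of bonds, so it expected a central transition state. The new carbon-carbon contact should then be about as long as the breaking one, and the proton should be only partway to nitrogen.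

I go to the geometry. I start with the migrating carbon. The optimised saddle point has C8-C5 at 2.42 Å at the transition state, against C8-C5 at 1.54 Å at the product end of the path. On that distance, the blind forecast of 2.20 Å for C8-C5 at the transition state is 0.22 Å shorter than the calculated value. The bond that C5 gives up is next: the structure shows C2-C5 at 2.11 Å, and it began as C2-C5 at 1.53 Å at the reactant end of the path.

Then the proton. I find O6-H6 at 1.74 Å at the transition state, beside N9-H6 at 1.05 Å. The forecast of 1.20 Å for O6-H6 is 0.54 Å shorter than the calculated value.

Lengths are one measure. I want bond orders too, and I fix their meaning: bond orders are Wiberg bond orders in the IAO basis and charges are IAO charges. For the proton pair, O6-H6 stands at 87% of its change in bond order at the transition state, and N9-H6 stands at 83% of its change in bond order. For the carbon pair, C2-C5 stands at 54% of its change in bond order, and C8-C5 stands at 27% of its change in bond order. The forecaster's guess of a synchronous swap does not hold: the proton transfer runs ahead of the ethyl shift. Over the whole set, the four forming and breaking bonds have made 63% of their change in bond order on average. Where does that put the saddle point on the path? The blind forecast that the transition state would be central does not hold: the transition state is late.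

What moves at the top? The saddle point carries a single imaginary frequency of 484i cm-1. Within that mode, C2-C5 makes up 43% of the stretching of the four forming and breaking bonds in the imaginary mode, and N9-H6 makes up 2% of the stretching of the four forming and breaking bonds in the imaginary mode.

Only the energies remain. The convention comes before any of them: unless something else is named, an energy here is an electronic energy at B3LYP-D3(BJ)/def2-SVP in the gas phase, and a barrier is counted from the minimum at the reactant end of the path. I take the balance between the two ends, and the computation returns a reaction energy in electronic energy between the minima at the two ends of the path at B3LYP-D3(BJ)/def2-SVP in the gas phase that comes to -2.1 kcal/mol. Now the climb itself. The calculation finds a barrier in electronic energy above the minimum at the reactant end of the path at B3LYP-D3(BJ)/def2-SVP in the gas phase that comes to 59.0 kcal/mol. Set against this number, the blind forecast of 42.0 kcal/mol for the barrier in electronic energy above the minimum at the reactant end of the path at B3LYP-D3(BJ)/def2-SVP in the gas phase lies 17.0 kcal/mol under the calculated value.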